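`COC[C:8](=[C:3]=[O:10])[C:4](C)=[O:5].C[C:2]#[CH:7]`

Question: what does exchanging the methoxymethyl group on C8 for an isopropyl group do to the ring-forming reaction of an acylketene with propyne?

The single change is the group on C8: methoxymethyl in `COCC(=C=O)C(C)=O`, isopropyl in `CC(=O)C(=C=O)C(C)C`. Everything else in the two reactions is identical, and the partner in both is `C#CC`. For the methoxymethyl member the reaction as drawn is `COC[C:8](=[C:3]=[O:10])[C:4](C)=[O:5].C[C:2]#[CH:7]>>COC[c:8]1[c:3](=[O:10])[cH:7][c:2](C)[o:5][c:4]1C`. Two bonds form. O5-C2 joins the acetyl oxygen to the alkyne carbon that bears the methyl group, and C3-C7 joins the central ketene carbon to the alkyne carbon that bears hydrogen. The products, `COC[c:8]1[c:4](C)[o:5][c:2](C)[cH:7][c:3]1=[O:10]` and `C[c:2]1[cH:7][c:3](=[O:10])[c:8](C(C)C)[c:4](C)[o:5]1`, each contain a six-membered ring with one oxygen atom in it. C3 ends as a ring carbon with O10 outside the ring, and C8 stands in the ring between C3 and C4.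

Where does the change sit relative to the reacting atoms? C8 forms neither new bond. It stands directly next to C3, an atom that gains a bond, and two bonds from O5, the atom that gains the other. What stands open is this. How far apart do the two members lie in barrier? At each transition state, how do the two forming bonds stand? Where does each step end?

Take the barrier. Throughout, the level is ωB97M-V/def2-TZVP//B3LYP-D3(BJ)/def2-SVP in the gas phase and the energies are given in electronic energy, unless something else is named; a barrier is counted from the separated molecules. In the calculation, from the methoxymethyl member to the isopropyl member the barrier in electronic energy above the separated molecules at ωB97M-V/def2-TZVP//B3LYP-D3(BJ)/def2-SVP in the gas phase goes up by 3.0 kcal/mol, from 20.3 kcal/mol to 23.3 kcal/mol.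

Now the transition states, where bond orders are Wiberg bond orders in the IAO basis, at B3LYP-D3(BJ)/def2-SVP. The forming bond at the neighbour of C8 is C3-C7, and the question is how it stands against O5-C2. For the methoxymethyl member, C3-C7 is further along than O5-C2 at the transition state of the methoxymethyl member. And in the other member, with the isopropyl group on C8? There, at the transition state of the isopropyl member, O5-C2 is less advanced than C3-C7. How far have the bonds come in each member, taken one by one and on average, and how evenly do they change? Computed side by side, the two members are about the same in the mean share of their change in bond order that the two forming bonds have made, the share of its change in bond order that O5-C2 has made, the share of its change in bond order that C3-C7 has made and the synchronicity, all at the transition state. Where on the path does the saddle point lie? Here, the transition state is early in both members.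

What about the end of the step, the two ring products? The calculation has it that the reaction energy in electronic energy between the separate, relaxed molecules of the two sides at ωB97M-V/def2-TZVP//B3LYP-D3(BJ)/def2-SVP in the gas phase for the isopropyl member, -57.6 kcal/mol, is higher than that for the methoxymethyl member, -59.2 kcal/mol. Returning to the barriers, the barrier in electronic energy above the separated molecules at B3LYP-D3(BJ)/def2-SVP in the gas phase for the isopropyl member, 16.5 kcal/mol, is higher than that for the methoxymethyl member, 13.4 kcal/mol.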